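Which bonds change in the step `CC(C)O/[C:6](=[C:1](\C)[O:3][C:9](C)=O)[C:7](C(F)(F)F)=[O:4]>>CC(C)O/[C:6]([C:1](C)=[O:3])=[C:7](\C(F)(F)F)[O:4][C:9](C)=O`, and how high is its barrier?

The bond O4-C9 has to be made and the bond O3-C9 has to be broken. As drawn, from left to right, this step is a 1,5-shift of an acyl group between the two oxygens of an enol ester of a 1,3-dicarbonyl compound.

In the reactant, C1 and C6 are joined by a double bond. C1 bears a methyl group and O3, and O3 carries the acetyl group through its carbonyl carbon, C9. C6 bears an isopropoxy group and is joined by a single bond to C7. C7 is a ketone carbon: it bears a trifluoromethyl group and is doubly bonded to O4. The chain O3, C1, C6, C7, O4 therefore links the two oxygens, and the acetyl group stands at its O3 end. The carbons next to the two oxygens differ in what they bear: a methyl group on C1, a trifluoromethyl group on C7.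

The acetyl group passes from O3 to O4, and C9 keeps its methyl group and its carbonyl oxygen. In the same step, the bonds of the chain change order: C7-C6 rises to a double bond, C1-O3 rises to a double bond, O4-C7 drops to a single bond and C6-C1 drops to a single bond. The isopropoxy, methyl and trifluoromethyl groups stay on their carbons, and reactant and product are isomers.

The product is again an enol acetate, with the acetyl group now on O4. C7 now bears O4 as an ester oxygen, and C1 is now a ketone carbon, doubly bonded to O3.

Both barriers are electronic energies in the gas phase, counted from the reactant at its lowest located minimum, on geometries from B3LYP-D3(BJ)/def2-SVP. The barrier of this step: 15.2 kcal/mol at B3LYP/def2-SVP; 15.5 kcal/mol at B3LYP-D3(BJ)/def2-SVP; the move, +0.3 kcal/mol. The class's own record, 208 steps computed alike: a median move of -0.1 kcal/mol, eight of ten from -1.8 kcal/mol to +0.3 kcal/mol: this step lies at the upper edge of that span. A small median move, -0.1 kcal/mol: what counts on a next step of this class computed alike is the allowance, 1.7 kcal/mol around the barrier at B3LYP/def2-SVP with the median added: it held in eight of ten or more of these steps. This step's own sum, 15.1 kcal/mol, misses its barrier at B3LYP-D3(BJ)/def2-SVP by 0.4 kcal/mol: within the allowance; without the median added the miss is 0.3 kcal/mol; this step is one of the 208 steps counted.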